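I start with the rings: `c1c(cc[c:3]([C:2]([N:6]2[CH2:4]c3c(nc(o3)COc3ccccc3)C(C)([CH2:7]2)C)=[O:5])[cH:1]1)F`. An oxazole ring shares a carbon-carbon edge with a six-membered ring, and that second ring holds N6. The oxazole carbon between its own nitrogen and oxygen carries a phenoxymethyl group, a third ring hanging on a short chain. Twin methyl groups sit on the ring carbon bonded to C7. No bond forms or breaks here, and the start and the end share one drawing. I look for the part that can move, and my eye lands on the acyl group on N6. What happens here is a rotation about the carbon-nitrogen bond of a tertiary amide. The moving bond is C2-N6. On the nitrogen side sit C4, a methylene tied to the oxazole, and C7, a methylene tied to the carbon with the methyl groups. On the carbon side sit O5 and C3, which belongs to a benzene ring with fluorine opposite C3. The neural network potential OrbMol v2 produced the energies and geometries. I ask myself some questions. Which methylene faces O5 at each end? Which way do the groups on N6 point halfway? Does the nitrogen stay flat? How far does C2-N6 stretch? Does the fluorinated ring join in? What does the trip cost?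

I take the faces first. In the first minimum C4 stands on the side of O5, and in the second minimum C7 does. At the saddle point both groups on N6 lean toward O5, one on each face of the carbonyl plane. The torsion O5-C2-N6-C7 runs from about 150° through 60° in the transition structure to about 5°. In the first minimum the torsion O5-C2-N6-C4 is about 0°, at the transition state -63°, in the second minimum about -165°. Now I check the bonds. In the first minimum C2-N6 is 1.37 Å, at the transition state 1.44 Å, in the second minimum 1.37 Å. At the transition state C2-C3 reads 1.49 Å; it is 1.50 Å in the first minimum and 1.50 Å in the second minimum. C2-O5 runs from 1.22 Å through 1.21 Å in the transition state to 1.22 Å. I look at the nitrogen. The angle sum at N6 is 353° in the first minimum, about 330° in the transition state and 360° in the second minimum. Then I look at the fluorinated ring. A turn about C2-C3 comes with the motion. The tilt about C2-C3, counted from flat, moves from about 40° through about 0° in the transition state to about 50°.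

The zero is the starting form, in gas-phase electronic energy. The first minimum faces an 11.5 kcal/mol barrier. One starting conformer stands behind the barrier. The end lies 1.0 kcal/mol above the start. The potential imitates ωB97M-V in def2-TZVPD. From the second minimum I read 10.5 kcal/mol for the reverse step. Only one of the two paths over the top was calculated.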